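`[F:7][C:4][F:3].Fc1cccc([C:2]#[C:9]C(F)(F)F)c1`

Start with the carbon C4. As drawn on the left it carries the two fluorine atoms F3 and F7 and no other substituent, so it has two bonds. The other reactant is an alkyne with two different ends. C2 bears a benzene ring that has a fluorine atom meta to the triple bond, and C9 bears the trifluoromethyl group. Neither alkyne carbon has a hydrogen atom. The reaction as drawn is `[F:7][C:4][F:3].Fc1cccc([C:2]#[C:9]C(F)(F)F)c1>>Fc1cccc([C:2]2=[C:9](C(F)(F)F)[C@@:4]2([F:7])[F:3])c1`.

As drawn, from left to right, this step is an addition of a singlet carbene to an alkyne (a cyclopropene forms).

The drawn product holds a three-membered ring. C4 is one corner of it, joined to both C2 and C9, and with F3 and F7 it has four bonds on the right. C4-C2 and C4-C9 are the two new bonds, one at each end of the alkyne. Each joins C4 to a carbon with a different group on it: C4-C2 ends at the carbon with the benzene ring, C4-C9 at the carbon with the trifluoromethyl group. C2-C9 is drawn triple on the left and double on the right, inside the ring. The benzene ring stays on C2 and the trifluoromethyl group stays on C9. Every atom on the left appears again on the right.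

To follow these atoms along the path, energies and bond orders are needed. Unless something else is named, an energy here is an electronic energy at B3LYP-D3(BJ)/def2-SVP in the gas phase, and a barrier is counted from the complex of the two partners. The bond orders are of Wiberg's kind, in the IAO basis and the charges are IAO charges. For C4 and the alkyne carbons C2 and C9, at 25% of the stretch of the path in which the bonds change the electronic energy at B3LYP-D3(BJ)/def2-SVP in the gas phase is 9.1 kcal/mol above the complex of the two partners, with C4-C2 at 2.22 Å (bond order 0.20), C4-C9 at 2.66 Å (0.17).

Where does the transition state lie? The transition state comes at 36% of the stretch of the path in which the bonds change.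

How high does the transition state stand? The calculation gives a barrier of 10.4 kcal/mol in electronic energy above the complex of the two partners at B3LYP-D3(BJ)/def2-SVP in the gas phase, and beside it stands a barrier of 15.8 kcal/mol in electronic energy above the complex of the two partners at ωB97M-V/def2-TZVP//B3LYP-D3(BJ)/def2-SVP in the gas phase.

How far have the two forming bonds come at that saddle point? The two forming bonds have made 33% of their change in bond order at the transition state, on average: by that measure (under 40% early, over 60% late) it is early; where it lies on the way, in per cent of the stretch, is another measure. Along the path the bonds change in one stage.

For C4, C2 and C9 once more, at 75% of the stretch of the path in which the bonds change the electronic energy at B3LYP-D3(BJ)/def2-SVP in the gas phase is 5.0 kcal/mol below the complex of the two partners, with C4-C2 at 1.46 Å (bond order 1.01), C4-C9 at 2.09 Å (0.63). The point at 75% of that stretch is not the path's end: its energy stands 48.9 kcal/mol above the minimum at the product end of the path. The step has a reaction energy of -53.9 kcal/mol in electronic energy between the minima at the two ends of the path at B3LYP-D3(BJ)/def2-SVP in the gas phase.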